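Note to self, start with the drawing: in `CC[C:7](=[O:5])/[C:8](C(=O)C(F)(F)F)=[C:4](/C)[O:2][SiH3:1]>>CC/[C:7]([O:5][SiH3:1])=[C:8](\C(=O)C(F)(F)F)[C:4](C)=[O:2]` C7 bears an ethyl group and is a ketone carbon through its double bond to O5, C8 bears a trifluoroacetyl group, C4 bears a methyl group, and O2 on C4 bears the silyl group, whose silicon is Si1 with three hydrogens on it. As drawn, from left to right, this step is a 1,5-shift of a silyl group between the two oxygens of a silyl enol ether of a 1,3-dicarbonyl compound.

The reactant is one molecule with one chain of reacting atoms: Si1 on O2, O2 on C4, C4 on C8, C8 on C7, C7 on O5. Both ends of that chain are oxygens, O2 bearing the silicon and O5 bearing nothing beyond C7. C8 and C4 share the carbon-carbon double bond of the enol ether part, and neither of them has a hydrogen on it. The drawn geometry of that double bond has O2 and C7 on the same side, with the methyl group on C4 across from C7. The trifluoroacetyl group on C8 has a carbonyl of its own, and none of its bonds changes in this step; the same goes for the ethyl and methyl groups.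

What has to change: O5-Si1 forms and O2-Si1 breaks, the silyl group passing from one oxygen to the other. C7-C8 rises to a double bond, and so does C4-O2. O5-C7 drops to a single bond, and so does C8-C4.

New in the product: C7 bears the silyloxy group through O5 beside its ethyl group, O5 and C4 stand on the same side of the C7-C8 double bond, and C4 is a ketone carbon, making an acetyl group on C8 beside the trifluoroacetyl group.

On geometries from B3LYP-D3(BJ)/def2-SVP throughout: electronic energies in the gas phase, with barriers from the reactant at its lowest located minimum. This step's barrier reads 3.0 kcal/mol at B3LYP-D3(BJ)/def2-SVP and 3.3 kcal/mol at B3LYP-D3(BJ)/def2-TZVP, a move by +0.3 kcal/mol. That move has a median of +0.7 kcal/mol in its class (96 steps computed alike) and runs from +0.2 kcal/mol to +1.4 kcal/mol in eight of ten: this step lies inside that span. In eight of ten or more of these steps the class's median, added to the barrier at B3LYP-D3(BJ)/def2-SVP, gave the barrier at B3LYP-D3(BJ)/def2-TZVP to within 0.7 kcal/mol: on a next step of the class computed alike allow for that much. On this step itself 3.0 kcal/mol with the median added gives 3.7 kcal/mol, 0.4 kcal/mol from the 3.3 kcal/mol at B3LYP-D3(BJ)/def2-TZVP: within that allowance; without the median added the miss is 0.3 kcal/mol; this step is itself among the 96 steps counted.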